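`C[Si](C)(C)C[CH2:8][CH2:5][O:6][C:2](C)=[O:1]`

Let us stand at the board and begin at one carbon, C8, the position that varies. Four groups are tried on it: (trimethylsilyl)methyl, oxazol-2-yl, 4-cyanophenyl and dimethylcarbamoyl.

We draw the first member in full, labels included: `C[Si](C)(C)C[CH2:8][CH2:5][O:6][C:2](C)=[O:1]>>C[C:2]([OH:1])=[O:6].C[Si](C)(C)C[CH:8]=[CH2:5]`. Look at the ester end. C5 carries the ester oxygen O6, C2 is the ester carbon, and O1 is its carbonyl oxygen. H8 sits on C8, and the carbonyl oxygen reaches over for it. The reacting atoms form a ring of six atoms, in all four members. The new bond H8-O1 forms, H8-C8 breaks, and C5-O6 breaks. C8-C5 rises to a double bond, O6-C2 rises to a double bond, and C2-O1 drops to a single bond. Out come acetic acid, `CC(=O)O`, and the alkene `C=CC[Si](C)(C)C`.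

Now the other three reactants: `C[C:2](=[O:1])[O:6][CH2:5][CH2:8]c1ncco1`, `C[C:2](=[O:1])[O:6][CH2:5][CH2:8]c1ccc(C#N)cc1` and `C[C:2](=[O:1])[O:6][CH2:5][CH2:8]C(=O)N(C)C`. The ester end stays as it was, and all the change sits on C8, directly beside the hydrogen that moves. We can sort the groups by the atom that touches C8. In (trimethylsilyl)methyl it is a methylene carbon, with the silicon one atom further out. The other three attach through a carbon with a multiple bond drawn at it. In oxazol-2-yl that carbon lies in a five-membered ring, between the ring nitrogen and the ring oxygen. In 4-cyanophenyl it belongs to a benzene ring, with the cyano group opposite. In dimethylcarbamoyl it is a carbonyl carbon bonded to the amide nitrogen.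

How high is the climb for each? Before we write any energy on the board, we fix its footing: what follows is electronic energy at ωB97M-V/def2-TZVP on geometries from B3LYP-D3(BJ)/def2-SVP in the gas phase wherever nothing else is named, with each barrier counted from the reactant at its lowest located minimum. For the step we have drawn, in rising order of the barrier in electronic energy above the reactant at its lowest located minimum at ωB97M-V/def2-TZVP//B3LYP-D3(BJ)/def2-SVP in the gas phase: the dimethylcarbamoyl member, 45.0 kcal/mol; the oxazol-2-yl member, 46.5 kcal/mol; the 4-cyanophenyl member, 48.0 kcal/mol; the (trimethylsilyl)methyl member, 52.5 kcal/mol.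

What about the energy of the overall change? Across these members, in rising order of the reaction energy in electronic energy between the separate, relaxed molecules of the two sides at ωB97M-V/def2-TZVP//B3LYP-D3(BJ)/def2-SVP in the gas phase: the (trimethylsilyl)methyl member, 15.5 kcal/mol, and the oxazol-2-yl member, 16.1 kcal/mol, and the 4-cyanophenyl member, 16.3 kcal/mol, about the same; the dimethylcarbamoyl member, 18.9 kcal/mol.

Next comes the transition state, and how far each bond has come there. The charges are IAO charges and the bond orders are of Wiberg's kind, in the IAO basis, at B3LYP-D3(BJ)/def2-SVP. The transition state is central in all four members.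

What length has H8-C8 reached? We write it down member by member, in rising order of the length of H8-C8 at the transition state: the (trimethylsilyl)methyl member, 1.31 Å; the 4-cyanophenyl member, 1.43 Å; the dimethylcarbamoyl member, 1.47 Å, and the oxazol-2-yl member, 1.47 Å, about the same.

Which bonds have come further inside a single member? H8-C8 is further along than C5-O6 at the transition state of the dimethylcarbamoyl member, and at the transition state of the oxazol-2-yl member, C5-O6 is less advanced than H8-C8.

Now we look along C5-O6. The optimised structures have a C5-O6 distance of 1.79 Å at the transition state of the dimethylcarbamoyl member and a C5-O6 distance of 1.78 Å at the transition state of the oxazol-2-yl member. For the remaining two, we find a C5-O6 distance of 1.82 Å at the transition state of the 4-cyanophenyl member and a C5-O6 distance of 2.00 Å at the transition state of the (trimethylsilyl)methyl member.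

Does the barrier go along with this distance?

Among the four members, in every pair that differs in both, the lower barrier in electronic energy above the reactant at its lowest located minimum at ωB97M-V/def2-TZVP//B3LYP-D3(BJ)/def2-SVP in the gas phase goes with the shorter C5-O6 distance at the transition state; in two further pairs the barrier differs though that distance does not.

We turn to C8, the carbon that gives up H8. There the calculation finds, in rising order of the charge on C8 at the transition state: the dimethylcarbamoyl member, -0.42 e; the oxazol-2-yl member, -0.39 e; the 4-cyanophenyl member, -0.36 e; the (trimethylsilyl)methyl member, -0.31 e.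

Does the barrier go along with this charge?

Among the four members, the charge on C8 at the transition state becomes less negative as the barrier in electronic energy above the reactant at its lowest located minimum at ωB97M-V/def2-TZVP//B3LYP-D3(BJ)/def2-SVP in the gas phase rises.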